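In `FC(F)[C:5]#[N+:8][S-:6].c1coc([C:7]2=[CH:3]CCC2)n1>>FC(F)[C:5]1=[N:8][S:6][C@H:3]2CCC[C@@:7]12c1ncco1` two bonds have to be made, C5-C7 and S6-C3. Of the bonds already present, C5-N8 is drawn triple on the left and double on the right, and C7-C3 drops to a single bond. No atom pair of the reactants comes apart. As drawn, from left to right, this step is a 1,3-dipolar cycloaddition of a nitrile sulfide to an alkene.

The nitrile sulfide holds a chain of three atoms, C5, N8 and S6, with N8 in the middle. N8 carries the formal positive charge and S6, at one end, the formal negative charge. C5, at the other end, bears a difluoromethyl group, whose carbon holds two fluorines and one hydrogen. That is the only substituent on the chain.

The other partner is a cyclopentene. Its ring has five carbons, and three of them are methylene groups. Its double bond joins C7 and C3, and these two carbons differ. C3 carries one hydrogen and is attached to a ring methylene. C7 carries no hydrogen: it is attached to a ring methylene and to an oxazole ring, through the oxazole carbon that lies between the ring oxygen and the ring nitrogen.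

The product as drawn shows how the ends pair up: C5 is bonded to C7, the carbon with the oxazole, and S6 is bonded to C3, the carbon with the hydrogen. This product is bicyclic and has no formal charges. A new five-membered ring is fused to the carbocycle. Going round that new ring, one meets C5, N8, S6, C3 and C7, and the atoms shared by the two rings are C3 and C7. C5 keeps the difluoromethyl group and has its double bond to N8. N8 stays attached to S6 by a single bond, and S6 now holds N8 and C3. C3 is a stereocentre with its one hydrogen. C7 is a stereocentre with four carbon neighbours: C5, C3, a ring methylene and the oxazole carbon. The oxazole ring and the three methylene groups are carried through as they were drawn.

A bond's progress is the share made of its change in Wiberg bond order from end to end of the path; the energies, electronic, in the gas phase, at B3LYP-D3(BJ)/def2-SVP, count from the complex of the two partners. 11.5 kcal/mol is the barrier, -34.0 kcal/mol the reaction energy. The saddle point has C5-C7 at 2.26 Å (bond order 0.26) and S6-C3 at 2.68 Å (bond order 0.29). At the saddle point the two forming bonds have come 29% of their way on the mean; its class, 410 steps computed alike, has a median of 27%, with eight of ten from 22% to 32%: this step lies inside that span. Up to a reaction energy of -33.6 kcal/mol, their median, these steps make up the more downhill half, with saddle points at a median of 26%; the other half at 29%: in this class the bonds have come less far at the saddle points of the more downhill steps; this step is of the more downhill half. Three classes computed alike, in the order of their median reaction energies, each with that median and with the median of how far the bonds have come at its saddle points: this step's own class, 410 steps: -33.6 kcal/mol, 27%; 342 steps of the kind a [2+2] cycloaddition of a ketene with a carbonyl compound to a beta-lactone: -30.7 kcal/mol, 34%; 632 steps of the kind an electrocyclic ring opening of a cyclobutenone to a vinylketene: -1.5 kcal/mol, 59%. In this step's class the bonds have come within 5 points of the class's median in eight of ten or more of the steps: so much to allow for on a next step of the class; less far the more downhill that next step is. For steps of this kind the more reliable ωB97M-V/def2-TZVP puts the reaction energy about 10 kcal/mol lower than B3LYP-D3(BJ)/def2-SVP does, which would make it about -44 kcal/mol for this step. At ωB97M-V/def2-TZVP the median reaction energy for this step's class would be about -44 kcal/mol in place of -33.6 kcal/mol.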